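How far apart do the barriers of this step lie at two levels of theory, where does the step stand in its class, and what is to be allowed for on a next step of that class? The drawing `C=C[C:7](=[CH2:3])[NH2:8].O=[C:5]=[NH:2]>>[H]/[N:8]=[C:7](/C=C)[CH2:3][C:5](=O)[NH2:2]` puts an amino group and a vinyl group on C7, beside the methylene end C3, and an oxygen on C5, beside N2. The steps of one class all share one pattern of changing bonds between the same elements; in this step a carbon-carbon bond forms, a hydrogen-nitrogen bond forms, a hydrogen-nitrogen bond breaks, a carbon-nitrogen single bond becomes a double bond, a carbon-carbon double bond becomes a single bond and a carbon-nitrogen double bond becomes a single bond; the members are steps that start from two molecules, taken from a public data set and computed anew. The sorting looks at the changing bonds and at which of them share an atom, at nothing beyond in the molecules; the members hold up to 10 non-hydrogen atoms. `C=C[C:7](=[CH2:3])[NH2:8]` is an aminodiene: a chain of four carbons with two double bonds, and on the inner carbon C7 the amino group, N8 with H8 and one further hydrogen. `[NH:2]=[C:5]=O` is isocyanic acid: C5 is doubly bonded to oxygen and to N2, and N2 bears one hydrogen. C3-C5 forms between the methylene end and C5. N8-H8 breaks and N2-H8 forms, which carries H8 from one nitrogen to the other. C3-C7 drops to a single bond, C7-N8 rises to a double bond, and C5-N2 drops to a single bond. At the saddle point C3, C5, N2, H8, N8 and C7 form a ring of six atoms. The product `[H]/[N:8]=[C:7](/C=C)[CH2:3][C:5]([NH2:2])=O` bears a new amide at C5 and a new imine at C7, with C3 now a methylene between them. Barriers from the separated molecules, in electronic energy, in the gas phase, on geometries optimised at B3LYP-D3(BJ)/def2-SVP. The barrier of this step: 29.6 kcal/mol at B3LYP/def2-SVP; 24.6 kcal/mol at B3LYP-D3(BJ)/def2-SVP; the move, -5.0 kcal/mol. In its class, 34 steps computed alike, the same change comes to -7.0 kcal/mol in the median and to between -7.8 kcal/mol and -5.3 kcal/mol in eight of ten: this step lies over the upper end of that span. Take the barrier at B3LYP/def2-SVP of a next step computed alike and add the median of its class; the barrier at B3LYP-D3(BJ)/def2-SVP should lie within 1.7 kcal/mol of that: it held in eight of ten or more of these steps. With nothing added this step's barriers at B3LYP/def2-SVP and at B3LYP-D3(BJ)/def2-SVP lie 5.0 kcal/mol apart; with the median added the sum reads 22.6 kcal/mol and misses by 2.0 kcal/mol: outside the allowance. This step belongs to the 34 steps counted.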